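Question: how does the methyl group of `[H]/N=C(/N)[N+:3]([CH3:2])([O-:5])O` travel from nitrogen to oxygen to give `[H]/N=C(/N)N(O)OC`, and how high is the climb?

The forecaster could see the two drawn structures and the bonds that change, and it knew the level and the medium. It could see no energy, no length and no bond order from the calculation. The drawings themselves say this much. N3 carries a formal positive charge and four substituents: the methyl carbon C2, a hydroxyl group, the amidine carbon and O5, which carries the formal negative charge. In the product both formal charges are gone. The C2-N3 bond breaks, and the C2-O5 bond forms. O5 is bonded directly to N3, so the reacting atoms C2, N3 and O5 make a ring of three atoms at the transition state.

From this the forecaster reasoned that a saturated carbon bridging two electronegative atoms would be poorly stabilised. It thought that the oxygen could not reach the rear side of the carbon in such a shift. The hydroxyl and amidine groups were expected to give scant help. The forecaster argued that the carbon-nitrogen bond would be given up before the carbon-oxygen bond paid much back, and it concluded that the barrier should be that of an intrinsically hard shift. The forecaster judged that the geometric constraint of the small ring would leave both partial bonds alike in length, and it expected a central transition state.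

Now the geometry. The path starts with C2-N3 measuring 1.50 Å at the reactant end of the path, and the optimised saddle point has C2-N3 measuring 1.81 Å at the transition state. On this breaking bond, the forecast of 1.92 Å for C2-N3 was 0.11 Å too long, which counts as a hit. The other side of the ring has C2-O5 measuring 1.90 Å, to be set against C2-O5 measuring 1.42 Å at the product end of the path. The blind forecast of 2.00 Å for C2-O5 at the transition state was 0.10 Å too long, which counts as a hit. The saddle point carries a single imaginary frequency of 909i cm-1, and along the path the bonds change in one stage.

How far have the bonds come at that point? A convention is needed for this: the bond orders are of Wiberg's kind, in the IAO basis and the charges are IAO charges, at B3LYP-D3(BJ)/def2-SVP. In the calculation C2-N3 stands at 49% of its change in bond order at the transition state, and C2-O5 stands at 35% of its change in bond order. Over both bonds, the two forming and breaking bonds have made 42% of their change in bond order on average. As to the place of the saddle point on the path: the blind forecast that the transition state would be central holds: the transition state is central.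

The energies remain, and they need their convention too: the level is ωB97M-V/def2-TZVP//B3LYP-D3(BJ)/def2-SVP in the gas phase and the energies are given in electronic energy, unless something else is named; a barrier is counted from the minimum at the reactant end of the path. The two ends of the path are separated by a reaction energy of -5.4 kcal/mol in electronic energy between the minima at the two ends of the path at ωB97M-V/def2-TZVP//B3LYP-D3(BJ)/def2-SVP in the gas phase. For the climb, the geometry level itself yields a barrier in electronic energy above the minimum at the reactant end of the path at B3LYP-D3(BJ)/def2-SVP in the gas phase that comes to 66.7 kcal/mol. A second functional on the same geometries gives a barrier in electronic energy above the minimum at the reactant end of the path at M06-2X/def2-TZVP//B3LYP-D3(BJ)/def2-SVP in the gas phase that comes to 66.1 kcal/mol. The reference functional arrives at a barrier in electronic energy above the minimum at the reactant end of the path at ωB97M-V/def2-TZVP//B3LYP-D3(BJ)/def2-SVP in the gas phase that comes to 64.3 kcal/mol. Concerning this height, the blind forecast of 46.0 kcal/mol for the barrier in electronic energy above the minimum at the reactant end of the path at ωB97M-V/def2-TZVP//B3LYP-D3(BJ)/def2-SVP in the gas phase was 18.3 kcal/mol too low.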